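`C[BH-:9](C)[N+:4](c1ccoc1)=[C:1](C)C`

H9-C1 and B9-H9 are the bonds to track in `C[BH-:9](C)[N+:4](c1ccoc1)=[C:1](C)C>>C[B:9](C)[N:4](c1ccoc1)[CH:1](C)C`.

As drawn, from left to right, this step is a hydride shift from boron to carbon in the Lewis adduct of a borane and an imine. The step starts from the Lewis adduct of the borane and the imine, and the B-N bond stays; the saddle point and the path are computed here for that adduct alone, in the gas phase.

Left side first, a single molecule: `C[BH-:9](C)[N+:4](=[C:1](C)C)c1ccoc1`. B9 carries a formal minus charge and holds H9. N4 carries a formal plus charge and has a double bond to C1. C1 bears two methyl groups and has no hydrogen on it in this drawing. N4 also bears a furan ring. That ring has five members, one of them oxygen, and the carbon that makes the attachment sits one atom away from the oxygen, at the three position.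

Right side, again a single molecule: `C[B:9](C)[N:4](c1ccoc1)[CH:1](C)C`. This one is neutral, with no formal charge on any atom. H9-C1 is the new bond here, and B9-H9 is gone. C1-N4 drops to a single bond. C1 now has four single bonds, and with its two methyl groups it makes up an isopropyl group on N4. B9 ends up with three bonds in the drawing, and N4 has three single bonds, with neither atom charged. Worth remembering for later: the product is an aminoborane.

Everything here is at B3LYP-D3(BJ)/def2-SVP in the gas phase, the geometries and harmonic frequencies too; the two reaction energies told here are taken between the reactant and the product, each at its lowest located minimum, as the product side's energy less the reactant side's; throughout this class one molecule becomes another. For this step the calculation gives a reaction energy of -32.5 kcal/mol in electronic energy and of -30.5 kcal/mol with zero-point energy: its correction is +2.0 kcal/mol. Every vibration keeps some energy even at absolute zero, its zero-point energy; the number of molecules stays the same, so no free motion is traded for vibration: the correction comes from vibrations that have grown stiffer or softer. Across all classes, over 14,077 computed steps in which one molecule becomes another (none larger than 26 non-hydrogen atoms), around a median of 0.0 kcal/mol, four in five of the corrections lie from -0.9 kcal/mol to +1.8 kcal/mol; without a class to go by, the estimate is the electronic reaction energy itself, give or take 1.8 kcal/mol. The 90 steps counted for this class have their median correction at +1.8 kcal/mol, and four in five of the corrections lie between +1.1 kcal/mol and +2.8 kcal/mol; the step told here stands inside that range. For a further step of the class: add 1.8 kcal/mol to its electronic reaction energy to obtain the one with zero-point energy; margin 1.0 kcal/mol (how far that range reaches from its median); the margins told here describe the correction's spread, not the reaction energy's accuracy. On this step the coarser rule adds nothing: -32.5 kcal/mol against -30.5 kcal/mol computed, 2.0 kcal/mol apart, outside the coarser rule's margin of 1.8 kcal/mol. The class's rule, worked likewise: -32.5 kcal/mol plus 1.8 kcal/mol gives -30.7 kcal/mol, 0.2 kcal/mol from the computed -30.5 kcal/mol, inside the class's margin of 1.0 kcal/mol; of the two the class's rule lands nearer.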